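Here is the step I have to run: `C1CC12[CH:2]=[CH:3][CH:5]=[CH:7]2.COCC[CH:4]=[O:1]>>COCC[C@H:4]1[C@@H:2]2C3(CC3)[C@@H:7]([CH:5]=[CH:3]2)[O:1]1`. Two bonds form: C2-C4 and C7-O1. Nothing breaks outright. C4-O1 drops to a single bond. C2-C3 drops to a single bond, and so does C5-C7. C3-C5 rises to a double bond. That is my bookkeeping, and I commit to it.

Now the partners. In `[CH:3]1=[CH:2]C2([CH:7]=[CH:5]1)CC2` a five-membered ring holds C2, C3, C5, C7 and a fifth carbon, and that fifth carbon also belongs to a three-membered ring. In `COCC[CH:4]=[O:1]` C4 is the aldehyde carbon and O1 its oxygen, and the chain on C4 ends in a methoxy group. C2 and C7 are the two ends that take up the aldehyde: C4 goes to C2, O1 goes to C7. As drawn, from left to right, this step is a hetero-Diels-Alder reaction of a diene with a heterodienophile.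

At the saddle point of this step the reacting atoms form a ring of six atoms, and the shape is endo. The saddle point and the minima on both sides were optimised at B3LYP-D3(BJ)/def2-SVP. Every other level I use is a single point on those structures.

Two questions stay open. How high is the barrier at each level? How far does the number shift from one level to the next?

Unless something else is named, barriers are counted from the separated molecules and given in electronic energy, in the gas phase, at B3LYP-D3(BJ)/def2-SVP. I start with the level of the structures themselves. The calculation gives a barrier of 20.5 kcal/mol in electronic energy above the separated molecules at B3LYP-D3(BJ)/def2-SVP in the gas phase. For the balance between the two sides I write down a reaction energy that comes to -5.5 kcal/mol in electronic energy between the separate, relaxed molecules of the two sides at B3LYP-D3(BJ)/def2-SVP in the gas phase.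

Now I keep every structure and change the level. The step now has a barrier of 28.9 kcal/mol in electronic energy above the separated molecules at B3LYP/6-31G(d)//B3LYP-D3(BJ)/def2-SVP in the gas phase. From B3LYP-D3(BJ)/def2-SVP to B3LYP/6-31G(d)//B3LYP-D3(BJ)/def2-SVP the barrier, counted from the separated molecules, rises by 8.4 kcal/mol; both barriers are in electronic energy in the gas phase. The two sides come out with a reaction energy that comes to 2.0 kcal/mol in electronic energy between the separate, relaxed molecules of the two sides at B3LYP/6-31G(d)//B3LYP-D3(BJ)/def2-SVP in the gas phase.

Last, the same saddle point carries a barrier of 23.8 kcal/mol in electronic energy above the separated molecules at M06-2X/6-311+G(d,p)//B3LYP-D3(BJ)/def2-SVP in the gas phase. The two sides stand at a reaction energy that comes to -6.8 kcal/mol in electronic energy between the separate, relaxed molecules of the two sides at M06-2X/6-311+G(d,p)//B3LYP-D3(BJ)/def2-SVP in the gas phase. From B3LYP-D3(BJ)/def2-SVP to M06-2X/6-311+G(d,p)//B3LYP-D3(BJ)/def2-SVP the barrier, counted from the separated molecules, rises by 3.3 kcal/mol; both barriers are in electronic energy in the gas phase.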